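In the drawing `C[SiH2:3][CH2:5]/[CH:7]=[CH:8]/c1ccccc1>>C[SiH2:3][C@@H:8](c1ccccc1)[CH:7]=[CH2:5]`, silicon atom Si3 of the reactant carries one methyl group and two hydrogens, and its fourth bond runs to the methylene carbon C5. C5 is joined to C7, a carbon with one hydrogen, and C7 is joined by a double bond to C8, which has one hydrogen and a phenyl group. C5 and the phenyl group are drawn on opposite sides of that double bond. Si3 and C8 are unbonded in the reactant, with C5 and C7 lying between them. In this single step, silicon passes from one end of the three-carbon chain to the other: Si3-C8 forms and Si3-C5 breaks. The double bond changes place within the same chain, as C5-C7 rises to a double bond and C7-C8 drops to a single bond. In the product, C8 bears Si3, the phenyl group, one hydrogen and C7, four different groups, and it is drawn with one defined configuration. C5 now ends the chain as a methylene group with no silicon on it.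

51 reactions that we have computed ourselves make up a card (the numbers of one class's reactions, counted together) of this reaction's class: each is, as drawn, a 1,3-silyl shift of an allylsilane; without exception they start from an allylsilane with an (E) group at position 3 and one methyl group and two hydrogens on silicon. The level is ωB97M-V/def2-TZVP//B3LYP-D3(BJ)/def2-SVP in the gas phase, the energies are electronic, and a barrier counts from the minimum at the reactant end of the path. The barriers on the card centre on a median of 47.5 kcal/mol and, for eight of ten, stay between 43.3 kcal/mol and 50.6 kcal/mol. For a member left out, the estimate by the others' median lies 2.5 kcal/mol from its calculated barrier on the mean; it comes within two kcal/mol for 53% of the members. The card's estimate for this reaction, made without it, comes to 47.5 kcal/mol. 46.2 kcal/mol is the barrier from this reaction's own calculation. Of the card's barriers eight in ten fill a range, and this one lies inside it. The estimate came out 1.3 kcal/mol too high, a miss smaller than the card's mean error of 2.5 kcal/mol. At the saddle point, Si3-C8 measures 2.32 Å to 2.39 Å in eight of ten of the card's reactions, 2.36 Å by the card's estimate and 2.36 Å in the calculation; Si3-C5 measures 2.34 Å to 2.46 Å in eight of ten of the card's reactions, 2.41 Å by the card's estimate and 2.43 Å in the calculation.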